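`COC(=O)[N-:8][N+:1](C)=[CH2:6].N#CC[C:7]#[CH:2]>>COC(=O)[N:8]1[N:1](C)[CH2:6][CH:2]=[C:7]1CC#N`

`COC(=O)[N-:8][N+:1](C)=[CH2:6].Fc1cc(F)cc([C:7]#[CH:2])c1>>COC(=O)[N:8]1[N:1](C)[CH2:6][CH:2]=[C:7]1c1cc(F)cc(F)c1`

The two reactions shown share their class: either one, taken from left to right as drawn, is a 1,3-dipolar cycloaddition of an azomethine imine to an alkyne.

The cyanomethyl member and the 3,5-difluorophenyl member share one molecule on the left-hand side, the azomethine imine: N8 carries a negative formal charge and a methoxycarbonyl group, while N1 carries a positive formal charge and a methyl group and is double-bonded to the methylene carbon C6. The other molecule on the left-hand side is in each case a terminal alkyne, with C2 as its hydrogen-bearing end and C7 as its substituted end. On the right-hand side of each reaction stands one neutral molecule with a five-membered ring containing two adjacent nitrogen atoms. The ring runs from N8 through N1, C6, C2 and C7 and closes back to N8. In both reactions two bonds form, C6-C2 and N8-C7. C6-N1 drops to a single bond, and C2-C7, a triple bond on the left-hand side, is a double bond on the right-hand side. No bond breaks, and the formal charges on N1 and N8 are gone. The one group that is changed is the substituent on C7: a cyanomethyl group in the cyanomethyl member, a 3,5-difluorophenyl group in the 3,5-difluorophenyl member. On both sides of each reaction this group sits directly on C7, an atom whose bonds change.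

Only the medium changes; the reaction energies stay electronic and at B3LYP-D3(BJ)/def2-SVP; lower means further towards the negative; at 1.0 kcal/mol or less apart, two reaction energies are too close to call; a reaction energy is, for both members, the difference between the separate, relaxed molecules of the two sides, left-hand side subtracted from right-hand side; the same structures, those optimised in the gas phase, are used in both media. In the gas phase the cyanomethyl member shows a reaction energy of -72.5 kcal/mol, the 3,5-difluorophenyl member one of -66.8 kcal/mol: the cyanomethyl member is lower in reaction energy by 5.7 kcal/mol. Taken in a conductor-like polarizable continuum model of toluene, the reaction energy is -68.4 kcal/mol in the cyanomethyl member's case and -63.9 kcal/mol in the 3,5-difluorophenyl member's: the cyanomethyl member is lower in reaction energy by 4.5 kcal/mol. The 3,5-difluorophenyl member's reaction energy less the cyanomethyl member's equals the energy of an exchange on paper, in which the 3,5-difluorophenyl member's reaction runs forwards and the cyanomethyl member's backwards. From the gas phase to the conductor-like model of toluene, +4.1 kcal/mol is the shift of the cyanomethyl member's reaction energy and +2.9 kcal/mol that of the 3,5-difluorophenyl member's; that takes the difference from +5.7 kcal/mol to +4.5 kcal/mol: a change of 1.2 kcal/mol. From 257 reactions of this class 263 pairs were formed and counted: 0.3 kcal/mol is the median size of a difference's change, 3.1 kcal/mol that of a reaction energy's shift; in eight pairs out of ten the change is 0.7 kcal/mol or less; 197 pairs can be ranked in the gas phase, and in the conductor-like model of toluene the ranking is unchanged in 191, reversed in none and lost, as too close, in 6; this pair was itself counted for the class. For a pair of the class that was not counted, estimate the difference in the conductor-like model of toluene by the one in the gas phase; eight times out of ten the two lie within 0.7 kcal/mol; the ranking is kept in 191 of 197 ranked pairs; for a single reaction energy the median shift is 3.1 kcal/mol: at least twice a difference's 0.3 kcal/mol; agreement between the two settings is counted; the accuracy of the continuum model is a separate matter. Held against that rule, this pair's difference changes by 1.2 kcal/mol, outside the rule's 0.7 kcal/mol; in the gas phase as in the conductor-like model of toluene, the lower reaction energy belongs to the cyanomethyl member.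

How often such an estimate holds was counted on some computed cases of the class; for further cases it may hold less often.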